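Which groups sit on or next to the reacting atoms of `O=[C:10]1[C@@H:4]2[CH:5]=[C:6](c3ccccc3)[C@H:2]([O:9]1)[CH:11]=[C:8]2C(F)F>>O=[C:10]=[O:9].FC(F)[c:8]1[cH:4][cH:5][c:6](-c2ccccc2)[cH:2][cH:11]1`? The reacting carbons C4 and C2 each carry one hydrogen. C4 is bonded to the carbonyl carbon C10, and C2 is bonded to the ring oxygen O9. Next to C4 stands C8, which bears a difluoromethyl group; next to C2 stands C6, which bears a phenyl group.

As drawn, from left to right, this step is a retro-Diels-Alder loss of carbon dioxide from the bicyclic adduct of a 2-pyrone and an alkyne.

What is the molecule on the left? It is a bicyclic lactone with C4 and C2 as its bridgeheads. Three bridges link these two carbons: C5 and C6, joined by a double bond; C8 and C11, joined by a double bond; and the lactone unit C10-O9, whose carbon also carries a carbonyl oxygen. C5 and C11 each carry one hydrogen.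

What stands on the right? There are two molecules. One is carbon dioxide, made of C10, O9 and the carbonyl oxygen. The other is a biaryl: C2, C4, C5, C6, C8 and C11 form a benzene ring, with the phenyl group and the difluoromethyl group para to each other.

Which bonds are gone, and which are new? C4-C10 breaks, and C2-O9 breaks. No bond on the right joins a pair of atoms that stood unbonded on the left. Between atoms already bonded, O9-C10 rises to a double bond. C4-C5, C4-C8, C6-C2 and C2-C11, drawn single on the left, gain double-bond character in the benzene ring.

By reaction energy is meant the difference between the separate, relaxed molecules of the two sides; electronic energies in the gas phase are used throughout; one set of geometries, optimised at B3LYP-D3(BJ)/def2-SVP, serves both levels. For this step the calculation gives a reaction energy of -51.8 kcal/mol at B3LYP/def2-SVP and of -46.2 kcal/mol at B3LYP-D3(BJ)/def2-SVP: the reaction energy shifts by +5.6 kcal/mol. Over 367 counted steps of this class, shifts run from +5.4 kcal/mol to +6.4 kcal/mol in eight cases of ten, with a median of +5.7 kcal/mol; this step, one of those counted, lies inside that span. On a further step of the class, the class's rule gives its reaction energy at B3LYP-D3(BJ)/def2-SVP as the one at B3LYP/def2-SVP plus 5.7 kcal/mol, allowing 0.7 kcal/mol, that span's farthest reach from its median; it is the shift's spread that the margin measures: how near either level comes to the true value is another matter. This step by the rule: -51.8 kcal/mol plus 5.7 kcal/mol comes to -46.1 kcal/mol; the value computed at B3LYP-D3(BJ)/def2-SVP is -46.2 kcal/mol, a gap of 0.1 kcal/mol, inside the margin.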